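Start with the groups on the reacting atoms in `C[C:4](=[O:8])[N-:9][N+:5]#[C:7]c1ccccc1F`. C4 carries a methyl group, is drawn double-bonded to O8, and is also joined to N9, which bears the negative formal charge. N9 is joined to N5, which bears the positive formal charge and is drawn triple-bonded to C7. C7 in turn carries an ortho-fluorophenyl group, whose fluorine stands on the ring carbon next to the point of attachment. The whole step is drawn as `C[C:4](=[O:8])[N-:9][N+:5]#[C:7]c1ccccc1F>>C[c:4]1[o:8][c:7](-c2ccccc2F)[n:5][n:9]1`.

The step drawn here, read from left to right, is a ring closure of an N-acyl nitrile imine to a 1,3,4-oxadiazole.

Which bonds have to change? One bond forms, C7-O8, and none is drawn as breaking. The product holds a five-membered ring, and both formal charges are gone from it. Around that ring the drawing shifts: C4-O8 drops to a single bond, N9-C4 rises to a double bond, and C7-N5, triple as drawn, ends up double.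

How close have C7 and O8 come at the saddle point? The optimised structure has C7-O8 measuring 2.31 Å at the transition state, against C7-O8 measuring 1.37 Å at the product end of the path.

How far has the new bond come in terms of bonding, and how far have its neighbours moved? Here the charges are IAO charges and the bond orders are of Wiberg's kind, in the IAO basis, at B3LYP-D3(BJ)/def2-SVP. C7-O8 stands at 17% of its change in bond order at the transition state. The calculation assigns C7-O8 with a bond order of 0.21. Around the ring, the same structure shows C4-O8 with a bond order of 1.62, N9-C4 with a bond order of 1.22 and C7-N5 with a bond order of 2.21.

Where does that put the saddle point between reactant and product, and does the path break into parts? The saddle point is early, and along the path the bonds change in one stage.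

What happens to the charges on the two atoms that meet? For the carbon, the computed values are a charge of 0.10 e on C7 at the reactant end of the path and a charge of 0.19 e on C7 at the transition state. For the oxygen, they are a charge of -0.48 e on O8 at the reactant end of the path and a charge of -0.47 e on O8 at the transition state.

How high is the climb to this structure? Unless something else is named, an energy here is an electronic energy at ωB97M-V/def2-TZVP on geometries from B3LYP-D3(BJ)/def2-SVP in the gas phase, and a barrier is counted from the reactant at its lowest located minimum. Across the methods tried, the barrier in electronic energy above the reactant at its lowest located minimum in the gas phase, always with the saddle point and the minima on both sides as optimised at B3LYP-D3(BJ)/def2-SVP, comes to 6.3 kcal/mol at B3LYP-D3(BJ)/def2-SVP, 5.4 kcal/mol at B3LYP/6-31G(d), 6.1 kcal/mol at B3LYP-D3(BJ)/def2-TZVP, 7.4 kcal/mol at M06-2X/6-311+G(d,p) and 4.6 kcal/mol at ωB97M-V/def2-TZVP.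

Does a surrounding continuum change that height? Going from the gas phase to the SMD (solvation model based on density) continuum model of acetonitrile at B3LYP-D3(BJ)/def2-SVP, in electronic energy, raises the barrier, counted from the reactant at its lowest located minimum, by 1.4 kcal/mol. With the other medium tried, going from the gas phase to the SMD (solvation model based on density) continuum model of toluene at B3LYP-D3(BJ)/def2-SVP, in electronic energy, raises the barrier, counted from the reactant at its lowest located minimum, by 1.3 kcal/mol.

Where does the step end? The ring closure comes out with a reaction energy of -41.0 kcal/mol in electronic energy between the separate, relaxed molecules of the two sides at ωB97M-V/def2-TZVP//B3LYP-D3(BJ)/def2-SVP in the gas phase.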